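In `COC(=O)[C:5]1=[CH:1][C@@H:6]2[C@@](C)(OC)C[C@H:8]1[O:3][C:9]2=O>>COC(=O)[C:5]1=[CH:8]C[C@](C)(OC)[CH:6]=[CH:1]1.O=[C:9]=[O:3]` two bonds have to break, C6-C9 and C8-O3, and no bond forms between atoms that were apart. The reactant is built on a six-membered carbon ring that holds one double bond. C5 and C1 are the two carbons of that double bond; C5 carries a methyl ester group and C1 a hydrogen. C6, bonded to C1, and C8, bonded to C5, each carry a hydrogen and are also linked through an ester unit: C6 is bonded to the carbonyl carbon C9, C9 to O3, and O3 to C8. The remaining two ring atoms lie between C6 and C8. The one next to C6 is a quaternary carbon with a methyl group and a methoxy group, and the one next to C8 is a methylene carbon. Freed from C6 and C8, the unit of C9, O3 and the carbonyl oxygen leaves as carbon dioxide, in which O3-C9 rises to a double bond. In the ring that remains, now with two double bonds, C6-C1 and C5-C8 each rise to a double bond and C1-C5 drops to a single bond. As drawn, this reaction is a retro-Diels-Alder loss of carbon dioxide from the bicyclic adduct of a 2-pyrone and an alkene; a card (the numbers of one class's reactions, counted together) of that class is counted over 30 such reactions that we have computed ourselves; without exception they start from the adduct of 2-pyrone or methyl 2-pyrone-5-carboxylate and a 1,1-disubstituted alkene. The level is ωB97M-V/def2-TZVP//B3LYP-D3(BJ)/def2-SVP in the gas phase, the energies are electronic, and a barrier counts from the minimum at the reactant end of the path. Half of the card's barriers lie under 38.0 kcal/mol, half over it; the middle eight tenths reach from 35.9 kcal/mol to 39.7 kcal/mol. For a member left out, the estimate by the others' median lies 1.2 kcal/mol from its calculated barrier on the mean; it comes within two kcal/mol for 80% of the members. Made without this reaction, the estimate is 38.1 kcal/mol. Computed, this reaction's barrier comes to 37.6 kcal/mol. That lies inside the span of the card's middle eight tenths. At 0.5 kcal/mol too high, the estimate's miss is smaller than the card's mean error of 1.2 kcal/mol. At the saddle point, C6-C9: between 1.77 Å and 1.84 Å in eight of ten of the card's reactions, 1.81 Å by the card's estimate, 1.83 Å in the calculation; C8-O3: between 2.11 Å and 2.23 Å in eight of ten of the card's reactions, 2.16 Å by the card's estimate, 2.14 Å in the calculation.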